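Notes to self on this step, starting from the drawing: `C[C:3](C)(/[CH:5]=[CH:4]/c1ccc(Br)cc1)[S:1][C:7]#[N:2]>>C[C:3](C)=[CH:5][C@H:4](c1ccc(Br)cc1)[N:2]=[C:7]=[S:1]`. C3 carries two methyl groups and S1. S1 bears the cyano group, with C7 triple-bonded to N2. On the other side of C3 sits C5, double-bonded to C4, and C4 carries the para-bromophenyl ring.

The step drawn here, read from left to right, is a [3,3]-sigmatropic rearrangement of an allylic cyanate or thiocyanate to an isocyanate or isothiocyanate.

Reading across the arrow, N2-C4 forms and S1-C3 breaks. C3-C5 rises to a double bond and C5-C4 drops to a single bond. C7-S1 rises to a double bond and N2-C7 drops to a double bond. At the transition state the reacting atoms form a ring of six atoms.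

From the structures, the forecaster reasoned that S1-C3 should be weak and cheap to loosen on a tertiary carbon. The forecaster argued that positive character at the allyl ends should draw stabilisation from the two methyl groups and the para-bromophenyl group. It expected both effects to pull the barrier below that of a plain allylic thiocyanate.

For the energy of the overall change, the forecaster reasoned that the isothiocyanate linkage should be the more stable one. It also expected a gain from the trisubstituted product alkene and from relief at the tertiary centre. The cost should come from the alkene losing its conjugation with the aryl ring. The forecaster concluded that the net change should be clearly downhill.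

Unless something else is named, an energy here is an electronic energy at ωB97M-V/def2-TZVP on geometries from B3LYP-D3(BJ)/def2-SVP in the gas phase and a barrier is counted from the reactant at its lowest located minimum.

Bare electronic energy comes first, and here the saddle point carries a barrier of 22.9 kcal/mol in electronic energy above the reactant at its lowest located minimum at ωB97M-V/def2-TZVP//B3LYP-D3(BJ)/def2-SVP in the gas phase.

The blind forecast of 24.0 kcal/mol for the barrier in electronic energy above the reactant at its lowest located minimum at ωB97M-V/def2-TZVP//B3LYP-D3(BJ)/def2-SVP in the gas phase came out 1.1 kcal/mol too high, which counts as a hit.

Now up the ladder of energy kinds. Zero-point energy is the vibrational energy that a molecule keeps even in its lowest vibrational state. The step then shows a barrier of 22.2 kcal/mol in electronic energy with zero-point energy above the reactant at its lowest located minimum at ωB97M-V/def2-TZVP//B3LYP-D3(BJ)/def2-SVP in the gas phase.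

The next rung is a barrier of 22.0 kcal/mol in enthalpy above the reactant at its lowest located minimum at ωB97M-V/def2-TZVP//B3LYP-D3(BJ)/def2-SVP in the gas phase.

Then comes a barrier of 22.7 kcal/mol in free energy (harmonic, 1 atm) above the reactant at its lowest located minimum at ωB97M-V/def2-TZVP//B3LYP-D3(BJ)/def2-SVP in the gas phase.

At B3LYP-D3(BJ)/def2-SVP in the gas phase, free energy (harmonic, 1 atm) in place of electronic energy moves the barrier, counted from the reactant at its lowest located minimum, by 0.2 kcal/mol: the two values count as about the same.

Next on my list is a barrier of 22.3 kcal/mol in free energy (low modes after Grimme, 1 atm) above the reactant at its lowest located minimum at ωB97M-V/def2-TZVP//B3LYP-D3(BJ)/def2-SVP in the gas phase.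

For the other standard state I write down a barrier of 22.7 kcal/mol in free energy (harmonic, 1 M) above the reactant at its lowest located minimum at ωB97M-V/def2-TZVP//B3LYP-D3(BJ)/def2-SVP in the gas phase and a barrier of 22.3 kcal/mol in free energy (low modes after Grimme, 1 M) above the reactant at its lowest located minimum at ωB97M-V/def2-TZVP//B3LYP-D3(BJ)/def2-SVP in the gas phase.

What about the starting point of the count? This step has one reactant, so the count starts from that molecule. The minimum at the reactant end of the path is a starting point of its own, and from there the count comes to a barrier of 22.9 kcal/mol in electronic energy above the minimum at the reactant end of the path at ωB97M-V/def2-TZVP//B3LYP-D3(BJ)/def2-SVP in the gas phase.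

Where does the step lead?

The path has a reaction energy of -1.7 kcal/mol in electronic energy between the minima at the two ends of the path at ωB97M-V/def2-TZVP//B3LYP-D3(BJ)/def2-SVP in the gas phase.

The step shows a reaction energy of -1.7 kcal/mol in electronic energy between the reactant and the product, each at its lowest located minimum at ωB97M-V/def2-TZVP//B3LYP-D3(BJ)/def2-SVP in the gas phase.

The calculation gives a reaction energy of -7.6 kcal/mol in electronic energy between the minima at the two ends of the path at B3LYP-D3(BJ)/def2-SVP in the gas phase.

On the product side, the blind forecast of -7.0 kcal/mol for the reaction energy in electronic energy between the reactant and the product, each at its lowest located minimum at ωB97M-V/def2-TZVP//B3LYP-D3(BJ)/def2-SVP in the gas phase came out 5.3 kcal/mol too low.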